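In `CCC(=O)[C@H:9]([CH:8]=[CH2:1])[O:6][C:2](C)=[CH2:5]>>CCC(=O)/[CH:9]=[CH:8]/[CH2:1][CH2:5][C:2](C)=[O:6]`, is C5-C1 the bond to be made and O6-C9 the bond to be broken? As drawn, from left to right, this step is a Claisen-type [3,3]-sigmatropic rearrangement of an allyl vinyl or allyl aryl ether, sulfide or amine. Yes, those are the two bonds, and the labels let us read the rest from the drawing. On the left stands a single open-chain ether, in which O6 joins C9 to C2. C9 is a stereocentre: it carries a hydrogen, a vinyl group made of C8 and C1, and the carbonyl carbon of an ethyl ketone. C2 carries a methyl group and a double bond to C5, a methylene end, and C1 is a methylene end as well. On the right stands a single open chain of nine carbons with two ketone groups and no ether oxygen. C5-C1 is the new bond, and it links two carbons that each keep two hydrogens. With O6-C9 gone, C2-O6 rises to a double bond, which makes C2 the carbonyl carbon of a methyl ketone. C5-C2 drops to a single bond, and C8-C1 drops to a single bond. C9-C8 rises to a double bond, drawn trans, and C9 is no longer a stereocentre. One set of geometries, optimised at B3LYP-D3(BJ)/def2-SVP, serves both levels; by reaction energy is meant the difference between the reactant and the product, each at its lowest located minimum; the comparison is of electronic energies in the gas phase. This step's reaction energy reads -20.4 kcal/mol at M06-2X/def2-TZVP and -22.5 kcal/mol at ωB97M-V/def2-TZVP, a shift of -2.1 kcal/mol. Within the class, over 2,197 counted steps, the median shift is -2.6 kcal/mol, with eight of ten between -3.4 kcal/mol and -1.4 kcal/mol; this step, one of those counted, lies inside that span. With a further step of this class in hand, take 2.6 kcal/mol off the value at M06-2X/def2-TZVP, and the result estimates that step's reaction energy at ωB97M-V/def2-TZVP, allowing 1.2 kcal/mol, as far as that span reaches from the median; it is the shift's spread that the margin measures: how near either level comes to the true value is another matter. For this step the rule yields -20.4 kcal/mol less 2.6 kcal/mol, that is -23.0 kcal/mol; at ωB97M-V/def2-TZVP the calculation gives -22.5 kcal/mol, 0.5 kcal/mol away, inside the margin.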